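Groups on the reacting atoms, as drawn in `[H]/N=[C:2](\C[C:7](C)=[O:9])[NH:5]C>>[H]/N=[C:2]1\C[C:7](C)([NH:5]C)[O:9]1`. The reactant `[H]/N=[C:2](\C[C:7](C)=[O:9])[NH:5]C` is an amidine with a ketone in its side chain. C2 is the amidine carbon: it carries a doubly bonded imine nitrogen with one hydrogen, the nitrogen N5, and a methylene carbon. N5 bears one hydrogen and a methyl group, which makes it a methylamino nitrogen. The methylene carbon links C2 to the ketone carbon C7, and C7 carries a methyl group and the carbonyl oxygen O9. Its class: steps of two public data sets, computed anew, in which bonds between the same elements form, break and change their order in the same pattern.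

One molecule goes in and one comes out, with the same atoms. Two bonds form and one breaks. N5-C7 forms: the methylamino nitrogen attaches to the ketone carbon. C2-O9 forms: the carbonyl oxygen attaches to the amidine carbon. N5-C2 breaks, which takes the methylamino nitrogen off the amidine carbon. C7-O9 drops to a single bond. The methylene carbon, the imine nitrogen and the two methyl groups stay out of these changes as drawn. At the saddle point the reacting atoms form a ring of four atoms.

New in the product `[H]/N=[C:2]1\C[C:7](C)([NH:5]C)[O:9]1` is a drawn ring of four atoms: C2, the methylene carbon, C7 and O9. C2 now bears O9 and keeps its imine nitrogen outside the ring. C7 now bears O9, N5, its methyl group and the methylene carbon.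

Barriers from the minimum at the reactant end of the path, in electronic energy, in the gas phase, on geometries optimised at B3LYP-D3(BJ)/def2-SVP. This step's barrier reads 77.6 kcal/mol at B3LYP/def2-SVP and 77.2 kcal/mol at B3LYP-D3(BJ)/def2-SVP, a move by -0.4 kcal/mol. Of its class 96 steps are computed alike: for them that move has a median of -0.3 kcal/mol, and eight of ten lie between -1.0 kcal/mol and +0.2 kcal/mol: this step lies inside that span. Between B3LYP/def2-SVP and B3LYP-D3(BJ)/def2-SVP the class's median move is small, -0.3 kcal/mol: on a next step of this class computed alike it is the allowance that counts: 0.7 kcal/mol around the barrier at B3LYP/def2-SVP with the median added, as in eight of ten or more of these steps. On this step itself 77.6 kcal/mol with the median added gives 77.3 kcal/mol, 0.1 kcal/mol from the 77.2 kcal/mol at B3LYP-D3(BJ)/def2-SVP: within that allowance; with nothing added the two barriers lie 0.4 kcal/mol apart; this step is one of the 96 steps counted.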